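Study notes on an enol meeting an enamine. Start with what is drawn. In `C/[CH:4]=[CH:3]\O` C4 carries a methyl group, C3 carries the hydroxyl group, and these two carbons share the double bond. In `C[C:9](N)=[C:5](C)[CH3:1]` C9 carries a methyl group and the amino group, C5 carries a methyl group and the methyl carbon C1, and C9 and C5 share the double bond. H1 is one of the hydrogens on C1. The step as drawn:

`C/[CH:4]=[CH:3]\O.C[C:9](N)=[C:5](C)[CH3:1]>>C[C:9](N)([C:5](C)=[CH2:1])[CH:4](C)[CH2:3]O`

Reading across the arrow: C9-C4 forms, H1-C3 forms and C1-H1 breaks, so two bonds form and one breaks. C1-C5 rises to a double bond, while C9-C5 and C3-C4 each drop to a single bond. At the transition state the reacting atoms make up a ring of six atoms.

What should one expect from these structures? The forecaster pictured an ene reaction, with the enamine as the ene part and the enol as the enophile. It reasoned that both partners were electron-rich through the amino group and the hydroxyl group. It argued that no donor-acceptor match would lower the transition state. The forecaster expected an added cost from closing the new bond at C9, which would become a fully substituted carbon. The forecaster concluded that the barrier should exceed that of simple ene reactions. The forecaster reasoned that trading two pi bonds for a new carbon-carbon bond and a new carbon-hydrogen bond should release energy and keep the transition state from being very late. With the added cost in mind, the forecaster concluded that the transition state would be central.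

For the hydrogen transfer, the forecaster argued that the amino group would make H1 easy to surrender from C1. It expected C3 with its hydroxyl group to accept H1 somewhat reluctantly. The forecaster concluded that C1-H1 should change before H1-C3. The forecaster assumed a single transition state with no intermediate, so the path should run in one stage.

Now the calculation, and the conventions for these notes: the level is B3LYP-D3(BJ)/def2-SVP in the gas phase and the energies are given in electronic energy, unless something else is named; a barrier is counted from the complex of the two partners. The bond orders are of Wiberg's kind, in the IAO basis.

The three bonds to watch along the path are H1-C3, C9-C4 and C1-H1. At 1% of the stretch of the path in which the bonds change the electronic energy at B3LYP-D3(BJ)/def2-SVP in the gas phase is 24.0 kcal/mol above the complex of the two partners, with H1-C3 at 1.91 Å (bond order 0.05), C9-C4 at 2.61 Å (0.04), C1-H1 at 1.09 Å (0.89).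

Where does the transition state lie? The transition state comes at 34% of the stretch of the path in which the bonds change. The saddle point stands at a barrier in electronic energy above the complex of the two partners at B3LYP-D3(BJ)/def2-SVP in the gas phase that comes to 47.3 kcal/mol. Right beside it goes a barrier in electronic energy above the complex of the two partners at ωB97M-V/def2-TZVP//B3LYP-D3(BJ)/def2-SVP in the gas phase that comes to 52.9 kcal/mol. On the height, the blind forecast of 36.0 kcal/mol for the barrier in electronic energy above the complex of the two partners at B3LYP-D3(BJ)/def2-SVP in the gas phase was 11.3 kcal/mol too low.

Next question: at what point of the stretch is each bond halfway? C1-H1 is half changed at 30% of the stretch of the path in which the bonds change; H1-C3 is half changed at 31% of that stretch; C9-C4 is half changed at 47% of that stretch. Now the saddle point itself: at the transition state, H1-C3 is further along than C9-C4, and at the transition state, C1-H1 is further along than C9-C4. The blind forecast that the transition state would be central holds: judged by how far the bond changes have come, the transition state is central. Turning to the sequence, the forecast that C1-H1 would change before H1-C3 along the path stays open: the calculation does not settle it. As for the shape of the path, the forecast that the path would run in one stage holds: along the path the bonds change in one stage.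

Past the saddle point, the same three bonds are the ones to read again. At 98% of the stretch of the path in which the bonds change the electronic energy at B3LYP-D3(BJ)/def2-SVP in the gas phase is 20.2 kcal/mol above the complex of the two partners, with H1-C3 at 1.10 Å (bond order 0.92), C9-C4 at 1.79 Å (0.84), C1-H1 at 2.13 Å (0.02). The point at 98% of that stretch is not the path's end: its energy stands 19.2 kcal/mol above the minimum at the product end of the path. The calculation gives a 1.0 kcal/mol reaction energy in electronic energy between the minima at the two ends of the path at B3LYP-D3(BJ)/def2-SVP in the gas phase. This step's reaction energy is better taken from ωB97M-V/def2-TZVP, which on the same geometries gives -3.4 kcal/mol. In electronic energy the step is therefore downhill, not uphill.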